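`Cc1nn2c([C:2](C)=[O:3])c(-c3ccc(F)cc3)nc2s1.[FeH2:1]<-1<-2(<-[P:4](C(C)C)(C(C)C)CC[NH:7]2CC[P:9]1(C(C)C)C(C)C)<-[C-]#[O+]`

Next to the metal we find H1a, H1b, P4, P9 and N7, all bonded to Fe1, and N7 carries H7. We put the step on the board: `Cc1nn2c([C:2](C)=[O:3])c(-c3ccc(F)cc3)nc2s1.[FeH2:1]<-1<-2(<-[P:4](C(C)C)(C(C)C)CC[NH:7]2CC[P:9]1(C(C)C)C(C)C)<-[C-]#[O+]>>Cc1nn2c([C@H:2](C)[O-:3])c(-c3ccc(F)cc3)nc2s1.[FeH+:1]<-1<-2(<-[C-]#[O+])<-[NH:7](CC[P:9]2(C(C)C)C(C)C)CC[P:4]1(C(C)C)C(C)C`

In the starting complex Fe1 bears carbon monoxide and an amine pincer with two diisopropylphosphino arms. Ethane bridges link N7 to P4 and to P9, and each bridge closes a ring through Fe1. The partner is a ketone: C2 holds O3 and a methyl group, and it also joins a fused ring system of carbon, nitrogen and sulfur atoms. That ring system carries a further methyl group on one ring and a fluorophenyl group on the other. In kind, the step is a hydride transfer from iron to a carbonyl carbon, which gives an ion pair. By the drawing, C2-H1b forms, and Fe1-H1b breaks. In the end form, C2 carries O3, the former H1b, the methyl group and the ring system, with a defined configuration drawn at C2. O3 bears a negative charge and Fe1 a positive one, and Fe1 keeps H1a, P4, P9 and N7.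

The origin of energies and coordinates is OrbMol v2, which is a neural network potential. The complex was taken as a singlet throughout. The two drawn molecules make up a single complex at the start.

The drawing leaves us with questions. How far apart are C2 and H1b in the transition state, and how long is Fe1-H1b there? Does H7 reach O3 while it sits on N7? Does H1b part from Fe1 in the end form, and do the ions separate? How much energy does the passage cost?

No bond lengths are given for the start and the end, as too few were checked. We begin with the travelling hydrogen: at the transition state C2-H1b is 1.58 Å, and at the saddle point Fe1-H1b comes to 1.67 Å. Now we look at the nitrogen side: at the saddle point O3···H7 stands at 1.89 Å, and at the saddle point N7-H7 stands at 1.03 Å. O3-C2 is 1.26 Å in the transition structure. Fe1-H1a is 1.54 Å at the transition state, and at the transition state Fe1-P4 reads 2.21 Å. Fe1-P9 stands at 2.20 Å at the saddle point.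

We move on to the final form. At the end H1b still bridges to Fe1, though no bond is drawn. At the end H7 is still on N7 and holds O3, and the two ions lie together as a pair.

OrbMol v2 aims to copy ωB97M-V/def2-TZVPD, and a small network taught at this level on similar steps corrected its electronic energies. Now we turn to the energies. Barriers count from the starting form, in gas-phase electronic energy. We find a saddle point 8.1 kcal/mol above the start. Just one starting arrangement and conformer of the partners was followed. The final form faces a barrier that comes to 3.8 kcal/mol for the way back. Counted from the start, the final form is 4.3 kcal/mol higher. The electronic energies contain no zero-point energy, while a hydrogen moves in this step.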